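In `N#C[C@@H:2]1[C:7](=O)[CH:4]=[C:8]1c1ccccc1F>>N#C/[CH:2]=[C:8](/c1ccccc1F)[CH:4]=[C:7]=O` the one bond to be broken is C7-C2, and no bond forms between atoms that stood apart. The four ring atoms are C2, C7, C4 and C8. C7 carries the carbonyl oxygen, C2 the cyano group and C8 the fluorophenyl group. With C7-C2 gone, the ring is open. C7-C4 rises to a double bond, so C7 is doubly bonded to both C4 and the oxygen. C8-C2 rises to a double bond as well, and C4-C8 drops to a single bond. The step drawn here, read from left to right, is an electrocyclic ring opening of a cyclobutenone to a vinylketene.

At which level were the structures found? The saddle point and the minima on both sides were optimised at B3LYP-D3(BJ)/def2-SVP, and every other level here is a single point on those structures.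

What does leaving the geometry's own level do to the barrier of this ring opening? Unless the sentence names something else, read every energy as electronic energy at B3LYP-D3(BJ)/def2-SVP in the gas phase and every barrier as measured from the minimum at the reactant end of the path. Four single points come into play, one functional after another. Set against B3LYP-D3(BJ)/def2-SVP, M06-2X/def2-TZVP//B3LYP-D3(BJ)/def2-SVP raises the barrier, counted from the minimum at the reactant end of the path, by 2.4 kcal/mol; both barriers are in electronic energy in the gas phase. The next single point brings in another functional: set against B3LYP-D3(BJ)/def2-SVP, PBE0-D3(BJ)/def2-SVP//B3LYP-D3(BJ)/def2-SVP raises the barrier, counted from the minimum at the reactant end of the path, by 3.1 kcal/mol; both barriers are in electronic energy in the gas phase. The remaining two levels share a functional and have different basis sets. For the first of these, set against B3LYP-D3(BJ)/def2-SVP, ωB97X-D/6-311+G(d,p)//B3LYP-D3(BJ)/def2-SVP raises the barrier, counted from the minimum at the reactant end of the path, by 4.2 kcal/mol; both barriers are in electronic energy in the gas phase. For the second, set against B3LYP-D3(BJ)/def2-SVP, ωB97X-D/def2-TZVP//B3LYP-D3(BJ)/def2-SVP raises the barrier, counted from the minimum at the reactant end of the path, by 3.8 kcal/mol; both barriers are in electronic energy in the gas phase.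

How high, then, is the barrier itself at each of these levels, taken in the same order? Keeping the structures of the saddle point and of the minima on both sides as B3LYP-D3(BJ)/def2-SVP gave them, the barrier in electronic energy above the minimum at the reactant end of the path in the gas phase is 22.0 kcal/mol at B3LYP-D3(BJ)/def2-SVP, 24.4 kcal/mol at M06-2X/def2-TZVP, 25.1 kcal/mol at PBE0-D3(BJ)/def2-SVP, 26.2 kcal/mol at ωB97X-D/6-311+G(d,p) and 25.8 kcal/mol at ωB97X-D/def2-TZVP.

What separates the two minima, the four-membered ring and the open chain? The ring opening comes with a reaction energy of -3.5 kcal/mol between the minima at the two ends of the path, in electronic energy at B3LYP-D3(BJ)/def2-SVP in the gas phase. The first single point gives a reaction energy of -3.4 kcal/mol between the minima at the two ends of the path, in electronic energy at M06-2X/def2-TZVP//B3LYP-D3(BJ)/def2-SVP in the gas phase. The second gives a reaction energy of 1.0 kcal/mol between the minima at the two ends of the path, in electronic energy at PBE0-D3(BJ)/def2-SVP//B3LYP-D3(BJ)/def2-SVP in the gas phase. The third gives a reaction energy of -0.1 kcal/mol between the minima at the two ends of the path, in electronic energy at ωB97X-D/6-311+G(d,p)//B3LYP-D3(BJ)/def2-SVP in the gas phase. The fourth gives a reaction energy of -0.8 kcal/mol between the minima at the two ends of the path, in electronic energy at ωB97X-D/def2-TZVP//B3LYP-D3(BJ)/def2-SVP in the gas phase.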